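Here is your molecule: `CC#CCn1c(N2CCC[C@@H](N)C2)nc2c1c(=O)n(CC[CH2:2][N:3]1[CH2:5][CH2:6][CH:7]([C:1](=O)N(C)C)[CH2:4][CH2:8]1)c(=O)n2C`. Start at the far end, at the butynyl group on a ring nitrogen of the fused xanthine core. Beside it, the core carries an aminopiperidine, joined through that ring's nitrogen. Pass the carbonyls and the methyl group on the core, and you reach another ring nitrogen, which bears a propyl chain. Follow the chain to its last carbon, C2, bonded to N3, the nitrogen of a second piperidine. Walk round this ring along N3-C5-C6-C7-C4-C8 and back to N3. C7 sits opposite N3 and carries C1, the carbonyl carbon of an amide whose nitrogen holds a pair of methyl groups. The step is a piperidine ring moving out of its chair. The drawing fixes every bond and leaves the shape of this ring open. OrbMol v2 (a neural network potential) yielded both energies and geometries. Which chair does the walk begin in? The chair is the one in which C1 on C7 is equatorial and C2 on N3 is equatorial. Where does the ring go? The two minima are a chair and a boat-like form. How deep is the pucker along the way? The total pucker of the ring goes from 0.58 Å in the chair to 0.58 Å at the transition state and to 0.71 Å in the boat-like form. And what of N3, the atom holding the chain? The total of the bond angles around N3 moves from about 335° through 333° in the transition structure to about 340°. The potential imitates ωB97M-V in def2-TZVPD. Now turn to the energies: what does the step cost? Counting starts at the first minimum, in gas-phase electronic energy. The path begins with a climb of 12.0 kcal/mol to the saddle point. The path began from a single starting conformer. The step ends 8.9 kcal/mol above its start. That leaves a return barrier of 3.1 kcal/mol. Other ways out of this chair, and the other chair, were not computed.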